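In `CCO[C:4](=[O:2])[CH2:3][Si:6](C)(C)C>>CCO[C:4]([O:2][Si:6](C)(C)C)=[CH2:3]`, the bond to be made is Si6-O2 and the bond to be broken is Si6-C3. As drawn, from left to right, this step is a 1,3-shift of a silyl group from carbon to oxygen.

What is the starting molecule? It is `CCO[C:4](=[O:2])[CH2:3][Si:6](C)(C)C`, the ethyl ester of trimethylsilylacetic acid. One ester group and one trimethylsilyl group stand on the same methylene carbon, C3.

What does each reacting atom carry as drawn? C4 is the carbonyl carbon: it is joined to O2 by a double bond, to the ethoxy oxygen by a single bond, and to C3 by a single bond. C3 bears two hydrogens and is joined to C4 and Si6. Si6 bears three methyl groups and C3. O2 is bonded to C4 alone.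

Where do the two ends of the shift lie? C4 stands between them: C3 on one side, O2 on the other. Si6 starts on C3 and ends on O2, two atoms along the chain.

Which other bonds change? Two bonds along that chain change their order. C4-O2 drops to a single bond, and then C3-C4 rises to a double bond.

Does anything enter or leave? The two sides hold the same atoms, and neither side carries a formal charge. The ethoxy group stays on C4, the three methyl groups stay on Si6, and the two hydrogens stay on C3.

What is new in the product? The product is `[CH2:3]=[C:4](OCC)[O:2][Si:6](C)(C)C`. It has a carbon-carbon double bond with C3 as its methylene end, and a silicon-oxygen bond that makes O2 the link between C4 and the trimethylsilyl group.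

Both barriers are electronic energies in the gas phase, counted from the reactant at its lowest located minimum, on geometries from B3LYP-D3(BJ)/def2-SVP.

This step's barrier is 40.0 kcal/mol at B3LYP-D3(BJ)/def2-SVP and 38.4 kcal/mol at B3LYP-D3(BJ)/def2-TZVP: it moves by -1.6 kcal/mol.

For that change the class's median is -1.6 kcal/mol over 118 steps computed alike; eight of ten lie between -2.1 kcal/mol and -1.2 kcal/mol; this step lies inside that span.

In eight of ten or more of these steps the class's median, added to the barrier at B3LYP-D3(BJ)/def2-SVP, gave the barrier at B3LYP-D3(BJ)/def2-TZVP to within 0.5 kcal/mol: on a next step of the class computed alike allow for that much.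

For this step too the sum came within the allowance: 38.4 kcal/mol, 0.0 kcal/mol from its barrier at B3LYP-D3(BJ)/def2-TZVP; without the median added the miss is 1.6 kcal/mol; this step is itself among the 118 steps counted.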